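A: Start with the drawing, `CN[C:3]1=[N:2][N:7]=[N:6]C1`. It is a five-membered ring. C3 carries a methylamino group outside the ring and is double-bonded to N2. N2 is joined to N7, and N7 is double-bonded to N6. A methylene carbon links N6 back to C3.

B: And the product?

A: `CN[C:3]12C[N:6]1[N:7]=[N:2]2`. The bond C3-N6 forms across the ring. That makes a three-membered ring of C3, the methylene carbon and N6, fused to a four-membered ring of C3, N6, N7 and N2. C3-N2 drops to a single bond. N7-N2 rises to a double bond. N7-N6 drops to a single bond.

B: What would one say from the drawings alone?

A: A forecaster reasoned that N6 would swing in with its lone pair while the double bonds shift around the ring. It reasoned that the two small fused rings and the lost conjugation should make the product costly. It argued that the methylamino group would feed electrons into C3 and add to the cost of closure. On those grounds it expected a high climb, and it expected a transition state lying late. The forecaster thought that the path would run in one stage, since it pictured one bond forming while the double bonds rearrange with it.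

B: Then follow the path. What conventions apply?

A: For the energies, the level is B3LYP-D3(BJ)/def2-SVP in the gas phase and the energies are given in electronic energy, unless something else is named; a barrier is counted from the minimum at the reactant end of the path. For the bonds, by bond order is meant the Wiberg bond order in the IAO basis.

B: Watch the distance between C3 and N6. Where do the two atoms stand on the reactant side of the top?

A: In the calculation, at 28% of the stretch of the path in which the bonds change the electronic energy at B3LYP-D3(BJ)/def2-SVP in the gas phase is 64.5 kcal/mol above the minimum at the reactant end of the path, with C3-N6 at 1.94 Å (bond order 0.33).

B: Where is the top itself?

A: Along that same stretch, the transition state lies at 50% of the stretch of the path in which the bonds change. On the position: the blind forecast that the transition state would be late does not hold: judged by how far the bond changes have come, the transition state is central.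

B: How high is it?

A: The path crests at a barrier in electronic energy above the minimum at the reactant end of the path at B3LYP-D3(BJ)/def2-SVP in the gas phase that comes to 66.7 kcal/mol. A single-point energy on the same geometries yields a barrier in electronic energy above the minimum at the reactant end of the path at ωB97M-V/def2-TZVP//B3LYP-D3(BJ)/def2-SVP in the gas phase that comes to 63.9 kcal/mol.

B: And against the estimate?

A: The blind forecast of 45.0 kcal/mol for the barrier in electronic energy above the minimum at the reactant end of the path at B3LYP-D3(BJ)/def2-SVP in the gas phase came out 21.7 kcal/mol too low.

B: Now the product end. Look again at C3 and N6 and at the energy there.

A: The computed path shows that at 99% of the stretch of the path in which the bonds change the electronic energy at B3LYP-D3(BJ)/def2-SVP in the gas phase is 62.2 kcal/mol above the minimum at the reactant end of the path, with C3-N6 at 1.59 Å (bond order 0.79).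

B: Does anything interrupt the changes between the two ends?

A: As to the course of the bond changes, the blind forecast that the path would run in one stage holds: along the path the bonds change in one stage.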